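What does the step `C#C[C@H]1N[C@H:7]1[C:3]#[N:5]>>C#C[C@H]1N[C@H:7]1[N+:5]#[C-:3]` do at its reacting atoms, and what barrier does it carry? As drawn, the reacting carbon C7 bears a hydrogen and a cyano group, whose carbon is C3 and whose nitrogen is N5, and its ring neighbours are a nitrogen and a carbon that carries an ethynyl group. The steps of one class all share one pattern of changing bonds between the same elements; in this step a carbon-nitrogen bond forms and a carbon-carbon bond breaks; the members are steps that start from one molecule, taken from two public data sets and computed anew. For the class it counts which bonds change and which of them share an atom, nothing else in the molecule; no member has more than 10 non-hydrogen atoms. The reactant is an aziridine, a three-membered ring of two carbons and one nitrogen, and that ring nitrogen carries a hydrogen. The carbon beside C7 bears a hydrogen in addition to its ethynyl group, which ends in a terminal hydrogen. C3 is joined to C7 by a single bond and to N5 by a triple bond, and it has no further substituent. N5 is bonded to C3 alone and bears no hydrogen. The reactant as drawn has no formal charges. In the step, C7-C3 breaks and C7-N5 forms, and the group on C7 is turned end for end. The product carries an isocyano group: C7 now bears N5, which has a formal positive charge and a triple bond to C3, and C3 is now the terminal atom, with a formal negative charge. One level throughout, B3LYP-D3(BJ)/def2-SVP, geometries and harmonic frequencies included; 298.15 K, an ideal gas at 1 atm; in this class one molecule passes through the saddle point; each barrier is taken from the minimum at the reactant end of the path. To the electronic barrier are added the changes in zero-point energy and thermal enthalpy and the entropy term, which is minus the temperature times the change in entropy. For this step the calculation gives 62.1 kcal/mol in electronic energy and 60.3 kcal/mol in free energy: its correction is -1.8 kcal/mol. 250 of this class's steps give a median correction of -2.0 kcal/mol; their middle four fifths span -3.3 kcal/mol to -1.3 kcal/mol; the step told here lies inside that range. To estimate a further step of this class, take 2.0 kcal/mol off its electronic barrier and expect to be within 1.3 kcal/mol, as for at least four in five counted steps. On this step the rule predicts 60.1 kcal/mol, the calculation finds 60.3 kcal/mol, 0.2 kcal/mol away, inside the margin.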